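`Clc1ccccc1[N:4]=[N+:9]=[N-:5].N#C[C:8](C#N)=[CH2:6]`

Two new bonds have to be made for this ring, N4-C8 and N5-C6, and the reaction as drawn is `Clc1ccccc1[N:4]=[N+:9]=[N-:5].N#C[C:8](C#N)=[CH2:6]>>N#C[C:8]1(C#N)[N:4](c2ccccc2Cl)[N:9]=[N:5][CH2:6]1`. The step drawn here, read from left to right, is a 1,3-dipolar cycloaddition of an azide to an alkene.

Read the left side atom by atom. The azide is a chain of three nitrogens: N4 carries the benzene ring, N9 in the middle has the formal plus charge, and N5 at the open end has the formal minus charge. The benzene ring has a chlorine on the carbon next to the one holding N4. The alkene has its double bond between C8 and C6: C8 carries two cyano groups, and C6 is a plain methylene end. So N4, the nitrogen with the benzene ring on it, has to reach C8, the carbon with both cyano groups, and N5 has to reach the methylene end C6. On the right side these atoms stand in a new ring of five: N4, N9, N5, C6 and C8. N9 and N5 are joined by a double bond in that ring. N4-N9 drops to a single bond, and C8-C6 drops to a single bond. The formal charges of the azide are gone from the drawing of the product. No atom leaves: everything in the two starting molecules ends up in the one ring compound.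

Two conventions for the numbers come next. Unless the sentence names something else, read every energy as electronic energy at B3LYP-D3(BJ)/def2-SVP in the gas phase and every barrier as measured from the complex of the two partners. By bond order is meant the Wiberg bond order in the IAO basis, by charge the IAO charge.

Begin with the two gaps that have to close, between N4 and C8 and between N5 and C6: at 4% of the stretch of the path in which the bonds change, the electronic energy at B3LYP-D3(BJ)/def2-SVP in the gas phase is 5.7 kcal/mol above the complex of the two partners, with N4-C8 at 2.65 Å (bond order 0.03), N5-C6 at 2.48 Å (0.08).

How high is the top of the climb? The climb comes out as a 17.3 kcal/mol barrier above the complex of the two partners, in electronic energy at B3LYP-D3(BJ)/def2-SVP in the gas phase. Beside it stands a 21.4 kcal/mol barrier above the complex of the two partners, in electronic energy at ωB97M-V/def2-TZVP//B3LYP-D3(BJ)/def2-SVP in the gas phase.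

Where on the stretch does that top lie? The transition state is reached at 44% of the stretch of the path in which the bonds change. Which of the two new bonds has come further at that point? At the transition state, N5-C6 is further along than N4-C8. How far have the two new bonds got there? The two forming bonds have made 38% of their change in bond order at the transition state, on average: by that measure (under 40% early, over 60% late) it is early; where it lies on the way, in per cent of the stretch, is another measure.

Do N4-C8 and N5-C6 form together, or one after the other? Along the path N4-C8 lags behind N5-C6. Each bond has its own mark on the path: N5-C6 reaches half of its change at 43% of the stretch of the path in which the bonds change, and N4-C8 reaches half of its change at 71% of that stretch. Along the path the bonds change in one stage.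

Look once more at N4-C8 and N5-C6: at 96% of the stretch of the path in which the bonds change, the electronic energy at B3LYP-D3(BJ)/def2-SVP in the gas phase is 0.1 kcal/mol below the complex of the two partners, with N4-C8 at 1.64 Å (bond order 0.81), N5-C6 at 1.48 Å (0.98).

From the point at 96% of that stretch the energy has 7.2 kcal/mol yet to fall to the minimum at the product end of the path. The calculation gives a reaction energy of -7.3 kcal/mol between the minima at the two ends of the path, in electronic energy at B3LYP-D3(BJ)/def2-SVP in the gas phase. B3LYP-D3(BJ)/def2-SVP puts this step's reaction energy too high: on the same geometries ωB97M-V/def2-TZVP gives -15.6 kcal/mol.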